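`C[C@:4]1(C(F)F)[CH2:6][C:5](=O)[O:3]1`

C6-C4 and O3-C5 are the bonds that have to break in `C[C@:4]1(C(F)F)[CH2:6][C:5](=O)[O:3]1>>C[C:4](C(F)F)=[O:3].O=[C:5]=[CH2:6]`, and no new link between atoms has to be made. As drawn, from left to right, this step is a [2+2] cycloreversion of a beta-lactone to a ketene and a carbonyl compound.

What is the reactant? The lactone `C[C@:4]1(C(F)F)[CH2:6][C:5](=O)[O:3]1` is a four-membered ring of O3, C4, C6 and C5, with an exocyclic carbonyl oxygen on C5.

What sits at the reacting atoms? C4 is a stereocentre bearing a methyl group and a difluoromethyl group. C6 is a methylene carbon.

What do the two fragments become? C4-O3 rises to a double bond. The ketone `C[C:4](=[O:3])C(F)F` carries the methyl and difluoromethyl groups on C4, which is no longer a stereocentre. C6-C5 rises to a double bond. The ketene `[CH2:6]=[C:5]=O` has its methylene end at C6 and its carbonyl oxygen on C5.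

A barrier is counted from the reactant at its lowest located minimum; one level serves throughout, B3LYP-D3(BJ)/def2-SVP, and the energies are electronic; the geometries are those optimised in the gas phase, and a solvent model enters by single-point energies on them. This step has a barrier of 56.2 kcal/mol in a conductor-like polarizable continuum model of acetonitrile and one of 56.6 kcal/mol in the SMD (solvation model based on density) continuum model of acetonitrile: the change of model shifts the barrier by +0.4 kcal/mol. With 167 steps of this class counted, eight of ten shifts lie from +0.3 kcal/mol to +0.8 kcal/mol, around a median of +0.5 kcal/mol; this step is one of the counted; it lies within that span. Turning to a further step of this class, to get the barrier in the SMD model of acetonitrile, add 0.5 kcal/mol to the one in the conductor-like model of acetonitrile, plus or minus 0.3 kcal/mol (so far does the span reach from its median); the margin is as wide as the shift scatters in the class and says nothing of a model's accuracy; more than half of the median shift is margin here (0.3 kcal/mol of 0.5 kcal/mol): the direction carries to a further step, the size much less so. Worked through for this step, 56.2 kcal/mol plus 0.5 kcal/mol equals 56.7 kcal/mol, and the calculation in the SMD model of acetonitrile has 56.6 kcal/mol, so that 0.1 kcal/mol lies between the two, inside the margin; had nothing been added, 0.4 kcal/mol would lie between the two.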